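How high is the barrier when this aryl bromide meets a copper amidate complex? Here are the copper amidate complex and the aryl bromide: `Cc1ccccc1C(=O)Nc1cc[c:4]([Br:3])c(-c2nc3ccccc3o2)c1.[Cu:2]<-1(<-[NH](C)CC[NH:1]1C)[N:5]1C(CCC1)=[O:6]>>[Cu:2]<-1(<-[NH](C)CC[NH:1]1C)([Br:3])([N:5]1CCCC1=[O:6])[c:4]1ccc(cc1-c1oc2c(cccc2)n1)NC(=O)c1ccccc1C`. As the drawing has it, Cu2-C4 and Cu2-Br3 form, and C4-Br3 breaks. The step is the cleavage of an aryl-halogen bond at a neutral copper complex, an oxidative addition. In the starting complex Cu2 carries dimethylethylenediamine and a deprotonated pyrrolidinone. Both energies and geometries were obtained with the neural network potential OrbMol v2. Carbon C4 of the aryl ring carries Br3, a benzoxazole sits on the neighbouring ring carbon, and a toluamide group sits para to C4. The amidate ring carries O6 as its carbonyl oxygen, and H1 sits on a nitrogen of the diamine. At the start the two molecules lie together as a single complex, and at the start the aryl halide lies beside the complex and is not bound to Cu2, so the barrier holds its whole approach. The complex was treated as a singlet at all three points.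

The forecaster saw the structures, the type of step, the method and a remark on the start, and no number. The forecaster read Cu2 as an electron-rich centre, with the anionic amide nitrogen N5 helping it push density into the antibonding orbital of C4-Br3, yet it judged that copper gives up its filled d electrons reluctantly. It reasoned that bromide leaves less readily than iodide, which raised the cost of the insertion. It expected the electron-poor benzoxazole beside the breaking bond to help a little, perhaps through a nitrogen contact, though with added crowding, and it expected the amide substituent on the ring to slow the step a little. Counting from an associated complex in the gas phase, with nothing around the polarised saddle to ease it, the forecaster judged the barrier high. It expected the crowded product to lie above the start, with the new Cu2-C4 and Cu2-Br3 bonds largely repaying the broken bond. It reasoned that an uphill step has a fairly late saddle, with Cu2-C4 almost formed and C4-Br3 well stretched.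

The calculation speaks first on the geometry. C4-Br3 runs from 1.90 Å in the starting form to 2.21 Å at the top of the barrier and to 3.05 Å in the final form. Cu2-C4 goes from 2.04 Å at the top of the barrier to 1.90 Å in the final form. At the top of the barrier Cu2-Br3 is 2.41 Å, in the final form 2.36 Å. At the top of the barrier Cu2-N5 is 1.97 Å, in the final form 1.90 Å. The angle C4-Cu2-Br3 is 59° at the top of the barrier and 91° in the final form, and at the top of the barrier the angle N5-Cu2-C4 is 98°, in the final form 82°. The contact H1···O6 stays at 1.9 Å throughout. On Cu2-C4 in the transition structure the forecaster gave 2.00 Å, which is 0.04 Å too short, and the guess for C4-Br3 in the transition structure, 2.20 Å, proved 0.01 Å too short.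

Next come the energies. OrbMol v2 imitates ωB97M-V/def2-TZVPD; a small network taught at this level on like steps corrected its electronic energies. Zero-point energy is left out of the electronic energies. Values are gas-phase electronic energy, counted from the first minimum. The answer to the opening question is a barrier that comes to 14.2 kcal/mol. Only one starting conformer and arrangement of the partners was followed. On the barrier the forecaster named 28.0 kcal/mol, which is 13.8 kcal/mol too high. The step ends 5.0 kcal/mol above its start, which leaves an activation barrier of 9.2 kcal/mol for the way back. For the end minus the start the guess stood at 10.0 kcal/mol, 5.0 kcal/mol too high. The other steps of the cycle were not computed. Copper holds one nitrogen of the chelating ligand only loosely at the end of this step.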